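Start with the groups in `C/[C:9](CC#N)=[S+:1]\[O-:5].FC(F)(F)[C:2]#[CH:3]>>C[C@@:9]1(CC#N)[S:1][O:5][C:2](C(F)(F)F)=[CH:3]1`: C9 carries a methyl group and a cyanomethyl group, a methylene with the cyano group at its end, while C3 sits next to C2, which carries the trifluoromethyl group. As drawn, from left to right, this step is a 1,3-dipolar cycloaddition of a sulfine (a thiocarbonyl oxide) to an alkyne.

Take the left-hand molecule, `C/[C:9](CC#N)=[S+:1]\[O-:5]`, as a chain of three atoms: C9, S1, O5. C9 is double-bonded to S1, S1 bears a formal plus charge, and O5, bonded to S1 alone, bears a formal minus charge. The methylene separates the cyano group from C9, and the cyano group stays as drawn on both sides of the arrow.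

The other molecule, `[CH:3]#[C:2]C(F)(F)F`, is a terminal alkyne with no formal charges. A triple bond joins C2 and C3, C3 bears the one hydrogen, and C2 bears the trifluoromethyl group.

Two bonds form. C9-C3 forms between the sulfine carbon and the hydrogen-bearing alkyne carbon. O5-C2 forms between the oxygen and the alkyne carbon that holds the trifluoromethyl group. So each end of the chain meets one alkyne carbon, and the pairing as drawn is C9 with C3 and O5 with C2. C9-S1 drops to a single bond, and C3-C2 drops to a double bond.

What is new in `C[C@:9]1(CC#N)[CH:3]=[C:2](C(F)(F)F)[O:5][S:1]1` is a neutral five-membered ring of S1, O5, C2, C3 and C9. C9 is now a stereocentre bearing the methyl group, the cyanomethyl group, S1 and C3, and C2 bears O5 and the trifluoromethyl group.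

Geometries from B3LYP-D3(BJ)/def2-SVP; on them electronic energies in the gas phase, barriers from the separated molecules. Between M06-2X/def2-TZVP and ωB97M-V/def2-TZVP this step's barrier moves by -0.4 kcal/mol: from 22.3 kcal/mol to 21.9 kcal/mol. Over 511 steps of the class, computed alike, that change has a median of -0.5 kcal/mol; its middle eight tenths run from -1.1 kcal/mol to +0.2 kcal/mol: this step lies inside that span. Between M06-2X/def2-TZVP and ωB97M-V/def2-TZVP the class's median move is small, -0.5 kcal/mol: on a next step of this class computed alike it is the allowance that counts: 0.7 kcal/mol around the barrier at M06-2X/def2-TZVP with the median added, as in eight of ten or more of these steps. Held against this step: the sum, 21.8 kcal/mol, lies 0.1 kcal/mol from the barrier at ωB97M-V/def2-TZVP, 21.9 kcal/mol: inside the allowance.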